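Take the reactant, `CO[C:3]1=[N:7][C@H:5](C2CCCC2)[CH2:1]1`: a four-membered ring with one nitrogen in it. What sits on each ring atom? Read round it. C3 carries a methoxy group, joined through its oxygen, and a double bond to N7. N7 carries nothing beyond its two ring bonds. C5 carries a cyclopentyl group and one hydrogen, and it is the stereocentre of the molecule. C1 is a methylene carbon with two hydrogens and no other group, and it stands between C3 and C5. You can see, then, that the methoxy group sits next to C1 and next to N7, while the cyclopentyl group sits directly on C5, at one end of the bond C1-C5.

Now look across the arrow. The product is `CO[C:3](/[N:7]=[CH:5]/C1CCCC1)=[CH2:1]`, and what has become of the ring? It is gone. An open chain runs from C1 through C3 and N7 to C5, and its two ends carry no link to each other. C1 is now a terminal methylene, C5 keeps its one hydrogen and its cyclopentyl group, and C5 is no longer a stereocentre. No hydrogen changes its place.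

As drawn, from left to right, this step is a four-electron ring opening of a 1-azetine.

Which bonds change, then? C1-C5 breaks, and it is the one bond lost outright. C1-C3 rises to a double bond. N7-C5 rises to a double bond. C3-N7 drops to a single bond. Count the double bonds on each side: the reactant has one, inside the ring, between C3 and N7. The product has two, and the single bond C3-N7 stands between them. Does any new link appear between atoms that were apart? No: the sequence C1, C3, N7, C5 stays as it was, and the chain is simply the ring with one link taken out. Both groups stay where they were drawn, the methoxy group on C3 and the cyclopentyl group on C5.

At B3LYP-D3(BJ)/def2-SVP in the gas phase: electronic energies, counted from the minimum at the reactant end of the path; a bond's progress is the share made of its change in Wiberg bond order between the path's two ends.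

33.2 kcal/mol up to the saddle point, +2.2 kcal/mol from end to end of the path.

The saddle point has C1-C5 at 2.18 Å (bond order 0.54).

The breaking bond has come 48% of its way at the saddle point; the 284 steps of its class computed alike show a median of 46%, eight of ten between 44% and 50%: this step lies inside that span.

Of these steps the half with a reaction energy of -6.2 kcal/mol or under has its saddle points at a median of 45%, the other half at 47%: in this class the bonds have come less far at the saddle points of the more downhill steps; this step is of the less downhill half.

Its class beside two others computed alike, in the order of their median reaction energies; each gives that median and the median of how far the bonds have come at the saddle points: 405 steps of the kind a 1,3-dipolar cycloaddition of a sulfine (a thiocarbonyl oxide) to an alkyne: -57.5 kcal/mol, 30%; 251 steps of the kind a [2+2] cycloaddition of two ketenes to a 4-alkylidene beta-lactone (the diketene type): -30.8 kcal/mol, 33%; this step's own class, 284 steps: -6.2 kcal/mol, 46%.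

In this step's class the bonds have come within 4 points of the class's median in eight of ten or more of the steps: so much to allow for on a next step of the class; less far the more downhill that next step is. At the more reliable ωB97M-V/def2-TZVP the median reaction energy for the 1,3-dipolar cycloaddition of a sulfine to an alkyne would be about -50 kcal/mol in place of -57.5 kcal/mol.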